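`COC(=O)[C@@H:9]([CH3:4])[O:5][CH:8]=[O:3]`

Two bonds have to break, H4-C4 and C9-O5, and one has to form, H4-O3. Three further bonds change their order: C4-C9 rises to a double bond, O5-C8 rises to a double bond, and C8-O3 drops to a single bond.

As drawn, from left to right, this step is an ester pyrolysis (syn elimination of an acid from a carboxylic or carbonic ester).

What do the structures show? In the reactant `COC(=O)[C@@H:9]([CH3:4])[O:5][CH:8]=[O:3]`, C9 bears the methyl ester group, the methyl carbon C4 and O5. O5 is bound to C8, and C8 carries the doubly bonded O3. H4 is one of the hydrogens on C4, so this hydrogen has to pass from C4 to O3. The two products are `C=CC(=O)OC` and `O=CO`.

Where does the path cross its saddle point? That structure and the minima on both sides were optimised at B3LYP-D3(BJ)/def2-SVP in gas phase. At the saddle point the reacting atoms form a ring of six atoms, and the carbonyl group of the methyl ester is s-cis to the forming C4-C9 double bond. Every other level below is a single point on those optimised structures.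

Three questions stand open. How high is the barrier at the level of the optimisation? What does each single point give for this saddle point? And how far does each of those numbers lie from the one at the level of the optimisation?

From here on, energies are given in electronic energy at B3LYP-D3(BJ)/def2-SVP in the gas phase, unless something else is named, and a barrier is counted from the reactant at its lowest located minimum. The optimised structures yield a barrier of 48.3 kcal/mol in electronic energy above the reactant at its lowest located minimum at B3LYP-D3(BJ)/def2-SVP in the gas phase.

What comes of a second basis set with the same functional? The single point there gives a barrier of 48.0 kcal/mol in electronic energy above the reactant at its lowest located minimum at B3LYP-D3(BJ)/def2-TZVP//B3LYP-D3(BJ)/def2-SVP in the gas phase.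

And a second functional with that basis set? This single point arrives at a barrier of 56.6 kcal/mol in electronic energy above the reactant at its lowest located minimum at M06-2X/def2-TZVP//B3LYP-D3(BJ)/def2-SVP in the gas phase.

A third functional remains, paired with the basis set of the optimisation. Its single point comes to a barrier of 54.0 kcal/mol in electronic energy above the reactant at its lowest located minimum at ωB97X-D/def2-SVP//B3LYP-D3(BJ)/def2-SVP in the gas phase.

What about the two ends of the step, the reactant on one side and the two products on the other? The level of the optimisation has a reaction energy of 19.3 kcal/mol in electronic energy between the separate, relaxed molecules of the two sides at B3LYP-D3(BJ)/def2-SVP in the gas phase. The second basis set brings a reaction energy of 14.4 kcal/mol in electronic energy between the separate, relaxed molecules of the two sides at B3LYP-D3(BJ)/def2-TZVP//B3LYP-D3(BJ)/def2-SVP in the gas phase. The second functional brings a reaction energy of 18.0 kcal/mol in electronic energy between the separate, relaxed molecules of the two sides at M06-2X/def2-TZVP//B3LYP-D3(BJ)/def2-SVP in the gas phase. The third brings a reaction energy of 20.9 kcal/mol in electronic energy between the separate, relaxed molecules of the two sides at ωB97X-D/def2-SVP//B3LYP-D3(BJ)/def2-SVP in the gas phase.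

That leaves the last question, the distance of each barrier from the one at the level of the optimisation. Take the single points in the same order. For the second basis set, in electronic energy in the gas phase, the change from B3LYP-D3(BJ)/def2-SVP to B3LYP-D3(BJ)/def2-TZVP//B3LYP-D3(BJ)/def2-SVP moves the barrier, counted from the reactant at its lowest located minimum, by 0.3 kcal/mol, which counts as about the same. For the second functional, in electronic energy in the gas phase, the change from B3LYP-D3(BJ)/def2-SVP to M06-2X/def2-TZVP//B3LYP-D3(BJ)/def2-SVP raises the barrier, counted from the reactant at its lowest located minimum, by 8.3 kcal/mol. For the third, in electronic energy in the gas phase, the change from B3LYP-D3(BJ)/def2-SVP to ωB97X-D/def2-SVP//B3LYP-D3(BJ)/def2-SVP raises the barrier, counted from the reactant at its lowest located minimum, by 5.6 kcal/mol.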